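One molecule, `COC(=O)c1cccc([C:5]#[N+:6][S-:4])c1`, offers a chain of three reacting atoms: C5, N6 and S4. C5 carries a benzene ring, and that ring bears an ester group at its meta position. C5 is joined to N6 by a triple bond. N6 stands in the middle with a formal positive charge, and S4 closes the chain with a formal negative charge. The other molecule, `[CH2:7]=[CH:3]OC`, has a double bond between C3 and C7. C3 carries a methoxy group and one hydrogen, and C7 is a methylene end.

Which atoms can join? Each end of the chain must bond to one end of the double bond, and two new bonds form. Two orientations are possible. On the substituted carbon at sulfur path, `COC(=O)c1cccc([C:5]#[N+:6][S-:4])c1.CO[CH:3]=[CH2:7]>>COC(=O)c1cccc([C:5]2=[N:6][S:4][C@H:3](OC)[CH2:7]2)c1`, C5-C7 and S4-C3 form. On the substituted carbon at carbon path, `COC(=O)c1cccc([C:5]#[N+:6][S-:4])c1.CO[CH:3]=[CH2:7]>>COC(=O)c1cccc([C:5]2=[N:6][S:4][CH2:7][C@@H:3]2OC)c1`, C5-C3 and S4-C7 form. In the one product the methoxy group stands on the ring carbon next to sulfur, and in the other it stands on the ring carbon next to the aryl-bearing carbon. Both products hold a five-membered ring.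

Which orientation would the structures alone suggest? The forecaster reasoned that the ester group would make the chain a better electron acceptor. It expected the methoxy group to push density onto C7. The forecaster argued that the decisive donation would run from the double bond into an empty orbital concentrated on C5. C7 should then seek C5, and S4 should close onto C3. The forecaster thought that the other orientation would mismatch the polarization by pairing the two electron-rich atoms. The forecaster expected that the substituted carbon at sulfur path would have the lower barrier. It judged that the gap would be a clear one.

For the energies, barriers are counted from the separated molecules; unless something else is named they are given in electronic energy, in the gas phase, at ωB97M-V/def2-TZVP//B3LYP-D3(BJ)/def2-SVP. The blind forecast that the substituted carbon at sulfur path would have the lower barrier holds: the barrier in electronic energy above the separated molecules at ωB97M-V/def2-TZVP//B3LYP-D3(BJ)/def2-SVP in the gas phase on the substituted carbon at sulfur path, 8.7 kcal/mol, is lower than that on the substituted carbon at carbon path, 12.9 kcal/mol. As to the size of the gap, the blind forecast of 3.0 kcal/mol for the gap by which the substituted carbon at sulfur path would lie below the other, both barriers taken in electronic energy above the separated molecules at ωB97M-V/def2-TZVP//B3LYP-D3(BJ)/def2-SVP in the gas phase, came out 1.2 kcal/mol too small, which counts as a hit.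

How far have the new bonds come at the two transition states? Bond orders are Wiberg bond orders in the IAO basis and charges are IAO charges, at B3LYP-D3(BJ)/def2-SVP. In the optimised structures, the transition state is early in both paths. The calculation finds that C5-C7 has covered 29% of the way to its product bond order at the transition state of the substituted carbon at sulfur path, and that S4-C3 has covered 18% of the way to its product bond order. The other structure gives its own pair: C5-C3 has covered 34% of the way to its product bond order at the transition state of the substituted carbon at carbon path, and S4-C7 has covered 30% of the way to its product bond order.

What is the verdict between the two barriers? The substituted carbon at sulfur path is favoured over the substituted carbon at carbon path, of the paths computed. In numbers, the barrier in electronic energy above the separated molecules at ωB97M-V/def2-TZVP//B3LYP-D3(BJ)/def2-SVP in the gas phase of the substituted carbon at sulfur path lies 4.2 kcal/mol below that of the substituted carbon at carbon path.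

Where does the charge sit at the two transition states? The calculation has C5 with a charge of 0.11 e at the transition state of the substituted carbon at sulfur path, C7 with a charge of -0.37 e and C3 with a charge of 0.10 e. On the other path it has C5 with a charge of 0.09 e at the transition state of the substituted carbon at carbon path, C3 with a charge of 0.04 e and C7 with a charge of -0.34 e. On the sulfur atom itself, the charge on S4 at the transition state of the substituted carbon at carbon path, 0.05 e, is more positive than that at the transition state of the substituted carbon at sulfur path, -0.06 e.

Does the charge on S4 go along with the barrier here?

In this pair the lower barrier in electronic energy above the separated molecules at ωB97M-V/def2-TZVP//B3LYP-D3(BJ)/def2-SVP in the gas phase goes with the more negative charge on S4 at the transition state.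

Now the two products. The reaction energy in electronic energy between the separate, relaxed molecules of the two sides at ωB97M-V/def2-TZVP//B3LYP-D3(BJ)/def2-SVP in the gas phase on the substituted carbon at carbon path, -48.0 kcal/mol, is higher than that on the substituted carbon at sulfur path, -51.6 kcal/mol.

One comparison remains, from the method behind the optimised structures: the barrier in electronic energy above the separated molecules at B3LYP-D3(BJ)/def2-SVP in the gas phase on the substituted carbon at sulfur path, 3.3 kcal/mol, is lower than that on the substituted carbon at carbon path, 7.8 kcal/mol.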